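`C[O:5][CH:9](O)/[CH:8]=[C:1](\C)N`

Two bonds carry this step: C1-O5 forms and C9-O5 breaks. In the reactant `C[O:5][CH:9](O)/[CH:8]=[C:1](\C)N` the methoxy oxygen O5 sits on C9, a carbon that also bears a hydroxyl group and is joined by a single bond to C8. C8 in turn is joined by a double bond to C1, which holds a methyl group and an amino group. In the product `C[O:5][C:1](C)(N)/[CH:8]=[CH:9]/O` the methoxy group stands on C1, next to the methyl and amino groups, and the double bond lies between C8 and C9. In the drawn structures C1-C8 drops to a single bond, and C9-C8 rises to a double bond. The methoxy group thus travels from one end of a three-carbon chain to the other while the double bond moves the opposite way. At the saddle point the reacting atoms C1, C8, C9 and O5 form a ring of four atoms. The saddle point and the minima on both sides of it were optimised at B3LYP-D3(BJ)/def2-SVP in the gas phase; every other level enters as a single point on those geometries. How high is the barrier of this shift at the level of the geometries, and what do the other levels give for it? How does the product end of the path stand against the reactant end? By how much does the barrier move when the level changes?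

A convention comes before the energies: what follows is electronic energy at B3LYP-D3(BJ)/def2-SVP in the gas phase wherever nothing else is named, with each barrier counted from the minimum at the reactant end of the path. The calculation gives a barrier of 48.2 kcal/mol in electronic energy above the minimum at the reactant end of the path at B3LYP-D3(BJ)/def2-SVP in the gas phase. With the same functional and basis set but the dispersion term left out, the calculation gives a barrier of 49.6 kcal/mol in electronic energy above the minimum at the reactant end of the path at B3LYP/def2-SVP//B3LYP-D3(BJ)/def2-SVP in the gas phase. The next functional, with a triple-zeta basis set, gives a barrier of 56.6 kcal/mol in electronic energy above the minimum at the reactant end of the path at M06-2X/def2-TZVP//B3LYP-D3(BJ)/def2-SVP in the gas phase. The third functional gives a barrier of 52.7 kcal/mol in electronic energy above the minimum at the reactant end of the path at ωB97M-V/def2-TZVP//B3LYP-D3(BJ)/def2-SVP in the gas phase.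

Now the two ends of the path. For the geometry's own level the calculation gives a reaction energy of 5.6 kcal/mol in electronic energy between the minima at the two ends of the path at B3LYP-D3(BJ)/def2-SVP in the gas phase. The single points give a reaction energy of 6.0 kcal/mol in electronic energy between the minima at the two ends of the path at B3LYP/def2-SVP//B3LYP-D3(BJ)/def2-SVP in the gas phase, a reaction energy of 5.2 kcal/mol in electronic energy between the minima at the two ends of the path at M06-2X/def2-TZVP//B3LYP-D3(BJ)/def2-SVP in the gas phase and a reaction energy of 4.8 kcal/mol in electronic energy between the minima at the two ends of the path at ωB97M-V/def2-TZVP//B3LYP-D3(BJ)/def2-SVP in the gas phase.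

The shifts of the barrier are taken in the same order of levels. According to the calculation, at B3LYP-D3(BJ)/def2-SVP, in electronic energy, the D3(BJ) dispersion term lowers the barrier, counted from the minimum at the reactant end of the path, by 1.4 kcal/mol. For the second functional, going from B3LYP-D3(BJ)/def2-SVP to M06-2X/def2-TZVP//B3LYP-D3(BJ)/def2-SVP, in electronic energy in the gas phase, raises the barrier, counted from the minimum at the reactant end of the path, by 8.4 kcal/mol. For the third, going from B3LYP-D3(BJ)/def2-SVP to ωB97M-V/def2-TZVP//B3LYP-D3(BJ)/def2-SVP, in electronic energy in the gas phase, raises the barrier, counted from the minimum at the reactant end of the path, by 4.5 kcal/mol.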